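`FC(F)(F)[C:4]1=[CH:6][CH:5]=[CH:9][C@H:8]1[SiH3:2]>>FC(F)(F)[C@:4]1([SiH3:2])[CH:6]=[CH:5][CH:9]=[CH:8]1`

`CO[C:4]1=[CH:6][CH:5]=[CH:9][C@@H:8]1[SiH3:2]>>CO[C@@:4]1([SiH3:2])[CH:6]=[CH:5][CH:9]=[CH:8]1`

Read from left to right, both reactions drawn here are of one class: each is a [1,5]-sigmatropic shift of a silyl group around a cyclopentadiene ring.

One group separates the two structures: the trifluoromethyl member has a trifluoromethyl group on C4, and the methoxy member has a methoxy group on that carbon. Each reactant is a cyclopentadiene, a five-membered carbon ring. Going round the ring, the atoms run C4, C6, C5, C9, C8. C8 is the saturated ring carbon, bearing one hydrogen and the silyl group, whose silicon is Si2. C4 is its ring neighbour and is double-bonded to C6, and C5 and C9 share the other double bond. In both reactions Si2-C4 forms and Si2-C8 breaks. In the ring, C4-C6 drops to a single bond, C5-C9 drops to a single bond, C6-C5 rises to a double bond and C8-C9 rises to a double bond. The varied group therefore stands directly on an atom that gains a bond, and one atom away from the carbon that loses one. Each product is again a cyclopentadiene, now with C4 as the saturated ring carbon, holding the silyl group and the varied group on one atom.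

A barrier means, for both members, the height above the reactant at its lowest located minimum; which barrier is the lower is said only for gaps over 1.0 kcal/mol; no structure is optimised anew for the other kind of energy: geometries and harmonic frequencies are those of B3LYP-D3(BJ)/def2-SVP; the barriers are told at B3LYP-D3(BJ)/def2-SVP, in the gas phase, all of them; for the free energies every molecule counts as an ideal gas at 1 atm and 298.15 K.

In electronic energy, the trifluoromethyl member has a barrier of 15.5 kcal/mol and the methoxy member one of 20.9 kcal/mol; the gap is 5.4 kcal/mol, and the lower barrier is the trifluoromethyl member's.

In free energy the barrier is 16.3 kcal/mol for the trifluoromethyl member and 21.2 kcal/mol for the methoxy member; the trifluoromethyl member's is the lower by 4.9 kcal/mol.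

From electronic energy to free energy the trifluoromethyl member's barrier moves by +0.8 kcal/mol and the methoxy member's by +0.3 kcal/mol; the methoxy member's barrier less the trifluoromethyl member's makes a gap of +5.4 kcal/mol before the change and of +4.9 kcal/mol after, a move of 0.5 kcal/mol.

Among 132 counted pairs that 107 reactions of the class form, the sizes of the moves have these medians: 0.5 kcal/mol for a barrier, 0.3 kcal/mol for a gap; for eight of ten gaps the move is 0.6 kcal/mol or less; where the gap is called in electronic energy, in 98 pairs, the order holds in free energy in 93, turns in none and is too close to call in 5; this pair is one of those counted.

When a further pair of the class is taken up, the gap in free energy is estimated as the gap in electronic energy, plus or minus 0.6 kcal/mol in eight cases of ten; the barriers themselves move somewhat further: 0.5 kcal/mol in the median against 0.3 kcal/mol, less than twice as far; none of these numbers says how accurate the harmonic treatment is.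

This pair's own move of the gap, 0.5 kcal/mol, lies within the 0.6 kcal/mol of eight in ten; the pair's order holds: the trifluoromethyl member has the lower barrier in electronic energy and in free energy.

How often such an estimate holds was counted on some computed cases of the class; for further cases it may hold less often.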